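How high is the climb for one hydrogen to cross from sulfur to the silicon next door? The drawing to work from is `CC(C)(C1CCC1)[S@H+:8][SiH2-:1]>>CC(C)(C1CCC1)[S:8][SiH3:1]`. The step drawn here, read from left to right, is a shift of a hydrogen from sulfur to silicon in the Lewis adduct of a silylene with a single thiol molecule, the second half of the insertion into the S-H bond, computed in the gas phase.

Read the left side as you would any structure on a whiteboard. S8 carries a formal plus charge and holds H8, Si1 and a carbon substituent. That carbon bears two methyl groups and a four-membered ring. Si1 carries a formal minus charge and two further hydrogens. On the right, both formal charges are gone, sulfur has two bonds and silicon holds three hydrogens. The changes to track are these: Si1-H8 forms and S8-H8 breaks. The Si1-S8 link is drawn as a single bond on both sides, and nothing is drawn as changing at the carbon attached to sulfur.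

That leaves some plain questions. How stretched are the bonds to H8 while the hydrogen is in transit? Which of them has come further? Where does the charge go?

Begin with the bond that has to break: the reactant has S8-H8 at 1.35 Å at the reactant end of the path. The optimised saddle point has 1.65 Å for Si1-H8 and 1.64 Å for S8-H8 at the transition state. The finished product has Si1-H8 at 1.49 Å at the product end of the path.

To judge progress on these bonds, note that the bond orders are of Wiberg's kind, in the IAO basis and the charges are IAO charges, at B3LYP-D3(BJ)/def2-SVP. In the calculation, Si1-H8 has made 59% of its change in bond order at the transition state, and S8-H8 has made 59% of its change in bond order. Si1-H8 and S8-H8 are about equally far along at the transition state, with a synchronicity of 0.99 at the transition state. This is a central transition state, and the path runs in one stage.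

The Si1-S8 link stands at an Si1-S8 bond order of 0.81 at the transition state.

Next comes the charge. The drawing puts the minus on silicon and the plus on sulfur. The computed path has Si1 with a charge of -0.08 e at the reactant end of the path and Si1 with a charge of 0.17 e at the transition state. On the neighbouring atom, it has S8 with a charge of 0.17 e at the reactant end of the path and S8 with a charge of -0.08 e at the transition state.

Now back to the opening question, the one a chemist planning around this adduct cares about. For the energies, unless the sentence names something else, read every energy as free energy (harmonic, 1 M) at ωB97X-D/def2-TZVP on geometries from B3LYP-D3(BJ)/def2-SVP in the gas phase and every barrier as measured from the reactant at its lowest located minimum. The climb for the hydrogen comes out as a barrier of 19.3 kcal/mol at ωB97X-D/def2-TZVP//B3LYP-D3(BJ)/def2-SVP in the gas phase, in free energy (harmonic, 1 M), above the reactant at its lowest located minimum. The step closes with a reaction energy of -42.4 kcal/mol at ωB97X-D/def2-TZVP//B3LYP-D3(BJ)/def2-SVP in the gas phase, in free energy (harmonic, 1 M), between the reactant and the product, each at its lowest located minimum.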